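Who sits where in `COC(=O)[CH:3]=[N+:9]=[N-:5].c1coc([C:1]#[CH:6])n1>>COC(=O)[C@H:3]1[N:9]=[N:5][C:1](c2ncco2)=[CH:6]1`: C3 carries the methyl ester group and one hydrogen, and N9 next to it is the central nitrogen of the diazo unit, with N5 at the end. On the other partner, C1 carries an oxazole ring, attached through the ring carbon between oxygen and nitrogen, and C6 is the terminal alkyne carbon with its hydrogen. As drawn, from left to right, this step is a 1,3-dipolar cycloaddition of a diazo compound to an alkyne.

The left side is two molecules: methyl diazoacetate, `COC(=O)[CH:3]=[N+:9]=[N-:5]`, with a formal plus on N9 and a formal minus on N5, and the ethynyl oxazole `[CH:6]#[C:1]c1ncco1`, where C6-C1 is the triple bond. The right side is one molecule, `COC(=O)[C@@H:3]1[CH:6]=[C:1](c2ncco2)[N:5]=[N:9]1`: a five-membered ring running C3, N9, N5, C1, C6, with no formal charge on any atom. Two bonds are new: C3-C6 forms between the ester-bearing carbon and the terminal alkyne carbon, and N5-C1 forms between the end nitrogen and the oxazole-bearing carbon. No bond breaks outright. C3-N9 drops to a single bond, and C6-C1 drops to a double bond inside the ring. C3 ends up with four different neighbours, namely hydrogen, the ester carbon, N9 and C6, and the product is drawn as one configuration at that centre.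

Only the level of the energy changes: the geometries are those of B3LYP-D3(BJ)/def2-SVP; electronic energies in the gas phase are used throughout; a reaction energy is the difference between the separate, relaxed molecules of the two sides. For this step the calculation gives a reaction energy of -45.0 kcal/mol at M06-2X/def2-TZVP and of -50.2 kcal/mol at ωB97M-V/def2-TZVP: a shift of -5.2 kcal/mol. Among the 479 steps counted for this class, the shift has its median at -5.3 kcal/mol; -6.2 kcal/mol to -4.4 kcal/mol holds eight of ten; this step is among those counted and lies inside that span. On a further step of the class, the estimate of the reaction energy at ωB97M-V/def2-TZVP is the value at M06-2X/def2-TZVP less 5.3 kcal/mol, allowing 0.9 kcal/mol, that span's farthest reach from its median; what the margin covers is the shift's spread among the counted steps, not the error of either level. Applied to this step, the rule turns -45.0 kcal/mol into -50.3 kcal/mol (less 5.3 kcal/mol); the value computed at ωB97M-V/def2-TZVP is -50.2 kcal/mol; the difference, 0.1 kcal/mol, is inside the margin.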